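At the reactant end of the path nothing has been made yet, and a synthetic chemist starts by reading the two partners. One is `N#Cc1cccc([C:9]#[N+:6][CH2-:5])c1`, the other `CN(C)[C:3]#[N:2]`. Drawn out, the step is `N#Cc1cccc([C:9]#[N+:6][CH2-:5])c1.CN(C)[C:3]#[N:2]>>CN(C)[C:3]1=[N:2][CH2:5][N:6]=[C:9]1c1cccc(C#N)c1`. As drawn, from left to right, this step is a 1,3-dipolar cycloaddition of a nitrile ylide to a cyano group.

Take the first partner. Its chain runs from the aryl ring through C9 to N6 and on to C5, a methylene end. C9 is triple-bonded to N6, N6 carries the formal plus charge, and C5 carries the formal minus charge. The aryl ring also bears a cyano group, drawn the same on both sides of the arrow. The other partner has a dimethylamino group on C3, and C3 is triple-bonded to N2.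

Now look across the arrow. C9-C3 forms and C5-N2 forms, and those are the two new bonds. The product holds a five-membered ring. Walking round it, C3 is joined to N2, N2 to C5, C5 to N6, N6 to C9, and C9 back to C3. C3-N2 and C9-N6 are each drawn as a triple bond in the partners and as a double bond in the product. The aryl ring ends up on C9 and the dimethylamino group on C3.

Anyone planning to make this ring wants to know what the climb costs. The level is B3LYP-D3(BJ)/def2-SVP in the gas phase, the energies are given in electronic energy and a barrier is counted from the complex of the two partners, unless something else is named. Also, by bond order is meant the Wiberg bond order in the IAO basis.

How high is the top of the path? The calculation finds a barrier that comes to 18.7 kcal/mol in electronic energy above the complex of the two partners at B3LYP-D3(BJ)/def2-SVP in the gas phase. Next to it stands a barrier that comes to 17.9 kcal/mol in electronic energy above the complex of the two partners at ωB97M-V/def2-TZVP//B3LYP-D3(BJ)/def2-SVP in the gas phase.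

Where does the transition state lie? 29% of the stretch of the path in which the bonds change lies before the transition state. Early or late is judged here by the bond orders: on average the two forming bonds have come 27% of their way at the transition state (early under 40%, late over 60%), which makes it early; the place on the way, in per cent of the stretch, is a second measure.

The bonds to watch are C9-C3 and C5-N2: once 49% of the stretch of the path in which the bonds change lies behind, the electronic energy at B3LYP-D3(BJ)/def2-SVP in the gas phase has come to 9.7 kcal/mol above the complex of the two partners; C9-C3 measures 2.25 Å (bond order 0.45), C5-N2 measures 1.79 Å (0.69). Then the same two bonds again: once 99% of that stretch lies behind, the energy has come to -33.2 kcal/mol; C9-C3 measures 1.66 Å (bond order 0.91), C5-N2 measures 1.44 Å (1.02).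

The path goes on beyond the point at 99% of that stretch: the energy there is still 24.7 kcal/mol above the minimum at the product end of the path. Over the whole step, the calculation arrives at a reaction energy of -57.9 kcal/mol in electronic energy between the minima at the two ends of the path at B3LYP-D3(BJ)/def2-SVP in the gas phase.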